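Notes for later, one step to keep in my head: `CC[C:4]#[N+:6][N-:8]C.CC(=O)[C:3](C)=[CH2:9]>>CC[C:4]1=[N:6][N:8](C)[C@@:3](C)(C(C)=O)[CH2:9]1`.

First thought on seeing this: the forecaster pictured a linear dipole with its reactive ends at C4 and N8. The forecaster reasoned that C4 would be the nucleophilic end of that dipole. It reasoned that the methylene C9 would be the electrophilic terminus of the conjugated acetyl system. The forecaster expected the C4-C9 contact to be the closer of the two at the transition state. N8 would have to approach a C3 that bears a methyl group and the acetyl group. The forecaster argued that this end would also feel a weaker electronic pull. N8-C3 was thought to stay long for both reasons. The forecaster reasoned that a strongly exothermic step should reach its transition state early. It pictured both forming bonds still long at that point and the dipole only beginning to bend. It reasoned that forming one molecule from two would cost entropy and that this would raise the free energy barrier. A quaternary C3 was thought to add a little more.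

Now the drawing again, before any number. As drawn, from left to right, this step is a 1,3-dipolar cycloaddition of a nitrile imine to an alkene. Partner A is `CC[C:4]#[N+:6][N-:8]C`, which bears C4, N6 and N8, and partner B is `[CH2:9]=[C:3](C)C(C)=O`, which bears C3 and C9. Read off the structures: C4 carries the ethyl group, N8 carries a methyl group, and C3 carries a methyl group and the acetyl group. The methylene C9 sits at the other end of the double bond from C3. C4-C9 and N8-C3 are the two new bonds, and C9-C3 drops to a single bond. The product is a five-membered ring of C4, N6, N8, C3 and C9, with a double bond between C4 and N6 and a quaternary C3. On this path the acetyl group is s-trans: its oxygen lies on the side of its bond to C3 away from the double bond C9-C3. The reacting atoms form a ring of five atoms at the transition state.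

Distances at the saddle point come first, one new bond at a time. For the carbon-carbon contact, the optimised structure has C4-C9 measuring 2.29 Å at the transition state. The forecast of 2.15 Å for C4-C9 was 0.14 Å too short, which counts as a hit. The nitrogen end is next: the calculation shows N8-C3 measuring 2.59 Å. The forecast of 2.50 Å for N8-C3 was 0.09 Å too short, which counts as a hit. For scale, the finished ring has C4-C9 measuring 1.52 Å at the product end of the path and N8-C3 measuring 1.49 Å.

How far has the bonding come at the saddle point? Charges are IAO charges and bond orders are Wiberg bond orders in the IAO basis, at B3LYP-D3(BJ)/def2-SVP. The two new contacts carry a bond order of 0.26 for C4-C9 at the transition state and a bond order of 0.13 for N8-C3. As a share of the whole change, C4-C9 stands at 24% of its change in bond order, and N8-C3 stands at 13% of its change in bond order. The two forming bonds have made 19% of their change in bond order on average. The blind forecast that the transition state would be early holds: the transition state is early. The path has a single stage, with a synchronicity of 0.70 at the transition state. Along the path C4-C9 changes before N8-C3.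

Now the bonds of the starting framework. At the saddle point they carry a bond order of 2.08 for C4-N6 at the transition state, a bond order of 1.63 for C9-C3 and a bond order of 1.47 for N6-N8.

What about charge? Partner A has given up 0.12 e of charge at the transition state, and partner B has taken up 0.12 e of charge at the transition state. Atom by atom, the calculation has -0.06 e on C4 at the reactant end of the path and 0.03 e on C4 at the transition state. At the nitrogen end it has -0.27 e on N8 at the reactant end of the path and -0.21 e on N8 at the transition state.

Next, the frontier orbitals of the two partners. The gap from the HOMO of partner A to the LUMO of partner B at B3LYP-D3(BJ)/def2-SVP, 4.1 eV, is smaller than the gap from the HOMO of partner B to the LUMO of partner A at B3LYP-D3(BJ)/def2-SVP, 6.7 eV.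

Energies come last. Energies are given in free energy (harmonic, 1 atm) at PBE0-D3(BJ)/def2-TZVP//B3LYP-D3(BJ)/def2-SVP in the gas phase and a barrier is counted from the separated molecules, unless something else is named. First the cost of deformation: the electronic distortion energy of partner A at B3LYP-D3(BJ)/def2-SVP in the gas phase, 9.1 kcal/mol, is larger than that of partner B, 2.5 kcal/mol. Against that stands an electronic interaction energy of -16.0 kcal/mol between the two distorted partners at the transition state at B3LYP-D3(BJ)/def2-SVP in the gas phase. Stepping back to the two ends of the step, the calculation has a -47.0 kcal/mol reaction energy in free energy (harmonic, 1 atm) between the separate, relaxed molecules of the two sides at PBE0-D3(BJ)/def2-TZVP//B3LYP-D3(BJ)/def2-SVP in the gas phase. The climb to the saddle point comes out as a barrier that comes to 12.1 kcal/mol in free energy (harmonic, 1 atm) above the separated molecules at PBE0-D3(BJ)/def2-TZVP//B3LYP-D3(BJ)/def2-SVP in the gas phase. The blind forecast of 24.0 kcal/mol for the barrier in free energy (harmonic, 1 atm) above the separated molecules at PBE0-D3(BJ)/def2-TZVP//B3LYP-D3(BJ)/def2-SVP in the gas phase was 11.9 kcal/mol too high.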